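What could the forecaster see, and what not? It had the two drawn structures, `Nc1ccc(O)[nH]1` and `N[C@@]12C=C[C@]1(O)N2`, the list of bonds that change, and the level and medium of the calculation. It had no energy, no length and no bond order. With labels the step is `N[c:2]1[nH][c:9](O)[cH:4][cH:5]1>>N[C@:2]12N[C@@:9]1(O)[CH:4]=[CH:5]2`.

What do the structures alone say? The reactant is a five-membered ring. Its nitrogen is flanked by C2, which bears the amino group, and by C9, which bears the hydroxyl group. In the product a new bond C2-C9 forms across that ring. No bond breaks. The result is a four-membered ring of C2, C9, C4 and C5, joined along C2-C9 to a three-membered ring that holds the nitrogen.

How did the forecaster get from there to a barrier? The forecaster reasoned that the cost would lie in giving up the aromatic stabilisation of the ring and in building two small fused rings. It reasoned that this four-electron closure would be forced into its thermally unfavourable sense of rotation, so that the transition state should sit high. The forecaster thought that the amino and hydroxyl groups would stabilise the two closing carbons and would take something off the barrier. It expected the main penalty to remain.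

And the look of the transition state? The forecaster judged that the product should lie above the reactant in energy, so that the transition state should look like the product. The cross-ring distance was expected to be already on its way toward a single bond at that point.

What has to be known about the geometry? The calculation locates a saddle point with a single imaginary frequency of 361i cm-1, and the path runs in one stage. There it puts C2-C9 at 1.86 Å at the transition state. The closed bond has C2-C9 at 1.48 Å at the product end of the path.

How far has the bonding gone at the saddle point? A convention is needed for that question: by bond order is meant the Wiberg bond order in the IAO basis, by charge the IAO charge, at B3LYP-D3(BJ)/def2-SVP. The calculation gives a bond order of 0.49 for C2-C9 at the transition state, and C2-C9 has made 48% of its change in bond order. Around the four-membered ring it gives a bond order of 0.98 for C2-C5, a bond order of 1.77 for C5-C4 and a bond order of 1.09 for C4-C9.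

Do the two closing carbons carry equal charge? At the start the calculation finds 0.13 e on C2 at the reactant end of the path and 0.26 e on C9. At the saddle point it finds 0.27 e on C2 at the transition state and 0.10 e on C9.

How high is the climb? Here another convention comes in: energies are given in electronic energy at ωB97M-V/def2-TZVP//B3LYP-D3(BJ)/def2-SVP in the gas phase, unless something else is named, and a barrier is counted from the minimum at the reactant end of the path. The calculation gives a barrier of 96.6 kcal/mol in electronic energy above the minimum at the reactant end of the path at ωB97M-V/def2-TZVP//B3LYP-D3(BJ)/def2-SVP in the gas phase. Does the figure hang on the functional? On that question, the same saddle point gives a barrier in electronic energy above the minimum at the reactant end of the path in the gas phase of 98.5 kcal/mol at B3LYP-D3(BJ)/def2-SVP, 96.5 kcal/mol at M06-2X/def2-TZVP and 96.6 kcal/mol at ωB97M-V/def2-TZVP. Where does the path end? The calculation gives a reaction energy of 75.8 kcal/mol in electronic energy between the minima at the two ends of the path at ωB97M-V/def2-TZVP//B3LYP-D3(BJ)/def2-SVP in the gas phase.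

Now the guesses, one at a time. On the height: the blind forecast of 72.0 kcal/mol for the barrier in electronic energy above the minimum at the reactant end of the path at ωB97M-V/def2-TZVP//B3LYP-D3(BJ)/def2-SVP in the gas phase came out 24.6 kcal/mol too low. On the closing distance: the blind forecast of 2.02 Å for C2-C9 at the transition state came out 0.16 Å too long. On the place of the saddle point along the path: the blind forecast that the transition state would be late does not hold: the transition state is central.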